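Let us begin with what the forecaster had on the board: the structures, the bonds that change and the question, and none of the numbers of the calculation. Here is the step as drawn: `C([N:7](CC)C[C@@H]1C(O[C@H]2C[C@H](C)[C@@H](CO)[C@@H]12)=O)C.[CH2:1](C=C)[Br:5]>>[CH2:1]([N+:7](C[C@H]1[C@H]2[C@H](C[C@@H]([C@H]2CO)C)OC1=O)(CC)CC)C=C.[Br-:5]`. The step is an SN2 attack on an alkyl halide by a tertiary amine. We read the left side slowly. N7 bears two ethyl groups and a methylene group that joins it to a bicyclic skeleton of two five-membered rings. C1 is the methylene carbon that bears Br5, with a vinyl group on its other side. On the right, N7-C1 forms and C1-Br5 breaks, and we have an ammonium cation and a bromide anion.

We take the forecaster's thinking in turn. The forecaster reasoned that two neutral molecules become a cation and an anion with nothing to screen the charge separation. It concluded that the transition state should be costly. The forecaster expected the allyl group to help through overlap of its pi system with C1. It expected bromide to help as a good leaving group. It reasoned that the groups on N7 should press against C1 and keep the forming bond somewhat long. The forecaster thought the lactone near N7 should slightly lower its nucleophilicity. It assumed that bringing two molecules together should add a further cost in free energy. The forecaster concluded that the barrier should be the sum of that cost and the electronic one. It expected C1-Br5 to be stretched well beyond its normal length. It expected N7-C1 to be nearly formed but clearly longer than a normal bond to an ammonium nitrogen.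

Now the calculation. OrbMol v2 (a neural network potential) produced the coordinates and energies. Gas-phase free energy (298 K, 1 atm, low modes treated after Grimme) is meant, measured from the isolated molecules, where nothing else is named.

How high is the step? The calculation yields a 34.0 kcal/mol barrier. The blind forecast of 26.0 kcal/mol for the barrier proved 8.0 kcal/mol too low. A single initial conformer underlies the barrier.

We turn to the two bonds. Charges and Wiberg bond orders were computed with GFN2-xTB. The saddle point has a bond order of 0.31 for N7-C1 at the saddle point and a bond order of 0.48 for C1-Br5.

Now the lengths, and the bond that breaks comes up for us here. In the reactant we have a C1-Br5 distance of 1.97 Å in the path's first minimum. The saddle point has C1-Br5 measuring 2.54 Å at the saddle point; the guess of 2.48 Å for C1-Br5 was 0.06 Å too short.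

Last on our board is the bond that forms. The product has N7-C1 at 1.53 Å at the product end of the path, and the transition state has N7-C1 at 2.06 Å at the saddle. The guess of 2.10 Å for N7-C1 proved 0.04 Å too long. The potential was trained to match ωB97M-V/def2-TZVPD.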